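In `[O-:9][N+:8]#[C:1]c1ccc(F)cc1` the carbon C1 carries a para-fluorophenyl ring and is drawn with a triple bond to N8, which bears a formal positive charge; the terminal oxygen O9 bears the formal negative charge. The partner, `C/[CH:4]=[CH:2]/C`, is an alkene whose two carbons, C4 and C2, each hold one methyl group and one hydrogen, with the methyl groups on opposite sides of the double bond. The labelled reaction is `Fc1ccc([C:1]#[N+:8][O-:9])cc1.C/[CH:4]=[CH:2]/C>>C[C@@H:4]1[C:1](c2ccc(F)cc2)=[N:8][O:9][C@H:2]1C`.

Two bonds form: C1-C4 is a new bond, and O9-C2 is a new bond. As drawn, C1-N8 drops to a double bond. As drawn, C4-C2 drops to a single bond. The product `C[C@@H:2]1[O:9][N:8]=[C:1](c2ccc(F)cc2)[C@H:4]1C` contains a ring of five members, with the aryl group still on C1 and one methyl group on each of the two neighbouring stereocentres.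

At the saddle point the reacting atoms form a ring of five atoms. That saddle point, and the minima on both sides of it, were optimised at B3LYP-D3(BJ)/def2-SVP in the gas phase; the two remaining levels are single points on those geometries. What is at issue in this case is the dependence of a quoted energy on the level that stands behind it. How high is the barrier at the level of the geometry? What does each of the two other levels do to it? A convention is needed at this point: barriers are counted from the separated molecules; unless something else is named they are given in electronic energy, in the gas phase, at B3LYP-D3(BJ)/def2-SVP.

The shifts come ahead of the absolute values. With the first of the two single-point levels, in electronic energy in the gas phase, the change from B3LYP-D3(BJ)/def2-SVP to M06-2X/6-31G(d)//B3LYP-D3(BJ)/def2-SVP raises the barrier, counted from the separated molecules, by 4.0 kcal/mol. With the second, in electronic energy in the gas phase, the change from B3LYP-D3(BJ)/def2-SVP to M06-2X/def2-TZVP//B3LYP-D3(BJ)/def2-SVP raises the barrier, counted from the separated molecules, by 7.8 kcal/mol.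

These statements concern this one saddle point and these three levels, and they carry no verdict on which value is right. Taken in the same order of levels, the barrier in electronic energy above the separated molecules in the gas phase, always with the saddle point and the minima on both sides as optimised at B3LYP-D3(BJ)/def2-SVP, comes to 9.9 kcal/mol at B3LYP-D3(BJ)/def2-SVP, 13.8 kcal/mol at M06-2X/6-31G(d) and 17.7 kcal/mol at M06-2X/def2-TZVP.

The reaction energy is treated separately, again level by level. For the geometry's own level the result is a -44.3 kcal/mol reaction energy in electronic energy between the separate, relaxed molecules of the two sides at B3LYP-D3(BJ)/def2-SVP in the gas phase. The first single point yields a -54.3 kcal/mol reaction energy in electronic energy between the separate, relaxed molecules of the two sides at M06-2X/6-31G(d)//B3LYP-D3(BJ)/def2-SVP in the gas phase. The second single point yields a -47.1 kcal/mol reaction energy in electronic energy between the separate, relaxed molecules of the two sides at M06-2X/def2-TZVP//B3LYP-D3(BJ)/def2-SVP in the gas phase.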